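What barrier and what transition state belong to the step `Cl[C:7]([CH:8]=[C:9]=[O:5])=[O:1].c1csc([CH:10]=[O:3])c1>>Cl[C:7]1=[CH:8][C:9](=[O:5])[O:3][C@H:10](c2cccs2)[O:1]1`?

The forecaster had the structures and the bonds that change before it, and it could see no number of the calculation. The step drawn here, read from left to right, is a [4+2] cycloaddition of an alpha-oxoketene with a carbonyl compound to a 1,3-dioxin-4-one. To name the molecules, partner A is `[O:5]=[C:9]=[CH:8][C:7](=[O:1])Cl`, which bears O1, O5, C7, C8 and C9, and partner B is `[O:3]=[CH:10]c1cccs1`, which bears O3 and C10.

The drawing gives the connections. C7 bears the chlorine and O1, C8 links C7 to the ketene carbon C9, and C9 carries O5. C10 is the aldehyde carbon on the thiophene ring, and O3 is its oxygen. The product holds a six-membered ring. Two bonds form, O1-C10 and C9-O3. In the drawing, C7-C8 rises to a double bond, while O1-C7, C8-C9 and C10-O3 each drop to a single bond. The thiophene ring and the chlorine on C7 stay in place.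

The forecaster reasoned that the chlorine would make C9 a very hard electrophile. It expected O3 to engage C9 first. The forecaster judged that this contact would dominate the transition state. It argued that O1-C10 would be the weak bond. The forecaster thought that C10 would become cation-like as O3 donated, and that the thiophene ring would lower the cost of that bond lagging. It expected a short C9-O3 and a long O1-C10 at the transition state. For the barrier, the forecaster reasoned that the chlorine should make this ketene more reactive. It expected the aromatic aldehyde to be somewhat deactivated, and it expected the association of two molecules to pay an entropic cost in free energy. The forecaster reasoned that one bond nearly made and the other only beginning would put the transition state in the middle of the reaction coordinate.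

Now to the calculation, and to the geometry of the saddle point. The optimised structure has C9-O3 at 1.72 Å at the transition state. The forecast of 1.75 Å for C9-O3 was 0.03 Å too long, which counts as a hit. The other new bond appears as O1-C10 at 2.31 Å. As for O1-C10, the forecast of 2.35 Å for O1-C10 was 0.04 Å too long, which counts as a hit. The path ends with C9-O3 at 1.39 Å at the product end of the path and O1-C10 at 1.45 Å.

How far have the bonds come at that point? Charges are IAO charges and bond orders are Wiberg bond orders in the IAO basis, at B3LYP-D3(BJ)/def2-SVP. The two new bonds carry C9-O3 with a bond order of 0.49 at the transition state and O1-C10 with a bond order of 0.11. Inside partner A the computed structure has C7-C8 with a bond order of 1.26, C8-C9 with a bond order of 1.36 and O1-C7 with a bond order of 1.68. Inside partner B stands C10-O3 with a bond order of 1.51. In terms of progress, C9-O3 stands at 50% of its change in bond order, and O1-C10 stands at 12% of its change in bond order. Across both bonds, the two forming bonds have made 31% of their change in bond order on average. Turning to the place of the saddle point on the path, the blind forecast that the transition state would be central does not hold: the transition state is early.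

Next, the orbitals of the two molecules. Partner A offers the HOMO of partner A at -7.9 eV at B3LYP-D3(BJ)/def2-SVP and the LUMO of partner A at -2.4 eV at B3LYP-D3(BJ)/def2-SVP. Partner B offers the HOMO of partner B at -7.1 eV at B3LYP-D3(BJ)/def2-SVP and the LUMO of partner B at -2.1 eV at B3LYP-D3(BJ)/def2-SVP. Between the two pairings, the gap from the HOMO of partner B to the LUMO of partner A at B3LYP-D3(BJ)/def2-SVP, 4.7 eV, is smaller than the gap from the HOMO of partner A to the LUMO of partner B at B3LYP-D3(BJ)/def2-SVP, 5.9 eV. The charge moves accordingly at the saddle point: partner B has given up 0.30 e of charge at the transition state, and partner A has taken up 0.30 e of charge at the transition state.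

The energies remain. Here energies are given in free energy (harmonic, 1 M) at ωB97X-D/def2-TZVP//B3LYP-D3(BJ)/def2-SVP in the gas phase, unless something else is named, and a barrier is counted from the separated molecules. On the cost of bending each molecule into its saddle-point shape, the electronic distortion energy of partner B at B3LYP-D3(BJ)/def2-SVP in the gas phase, 3.6 kcal/mol, is smaller than that of partner A, 23.2 kcal/mol. The saddle point also carries an electronic interaction energy of -26.7 kcal/mol between the two distorted partners at the transition state at B3LYP-D3(BJ)/def2-SVP in the gas phase. For the step as a whole, the calculation has a reaction energy in free energy (harmonic, 1 M) between the separate, relaxed molecules of the two sides at ωB97X-D/def2-TZVP//B3LYP-D3(BJ)/def2-SVP in the gas phase that comes to 3.6 kcal/mol. As for the height of the climb, the barrier in free energy (harmonic, 1 M) above the separated molecules in the gas phase, always with the saddle point and the minima on both sides as optimised at B3LYP-D3(BJ)/def2-SVP, comes to 13.0 kcal/mol at B3LYP-D3(BJ)/def2-SVP, 17.4 kcal/mol at B3LYP/6-31G(d), 18.2 kcal/mol at M06-2X/def2-TZVP, 17.6 kcal/mol at ωB97M-V/def2-TZVP and 19.2 kcal/mol at ωB97X-D/def2-TZVP. The blind forecast of 24.0 kcal/mol for the barrier in free energy (harmonic, 1 M) above the separated molecules at ωB97X-D/def2-TZVP//B3LYP-D3(BJ)/def2-SVP in the gas phase was 4.8 kcal/mol too high.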